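Question: in `CC(=O)[CH:9]=[N+:2]=[N-:8].C[N:5]=[CH2:3]>>CC(=O)[C@H:9]1[N:2]=[N:8][N:5](C)[CH2:3]1`, what happens to C9-C3, N8-N5, C9-N2 and C3-N5, and how high is the barrier of the step?

The step drawn here, read from left to right, is a 1,3-dipolar cycloaddition of a diazo compound to an imine.

Two bonds have to be made: C9-C3 forms and N8-N5 forms. No bond breaks as drawn. C9-N2 drops to a single bond, and C3-N5 drops to a single bond. N2-N8 is drawn as a double bond on both sides of the arrow.

The diazo compound `CC(=O)[CH:9]=[N+:2]=[N-:8]` brings a chain of three atoms: C9, N2 and N8. C9 carries one hydrogen and an acetyl group. N2, in the middle of the chain, bears the formal positive charge, and the terminal N8 bears the formal negative charge. The imine `[CH2:3]=[N:5]C` brings two atoms: C3 is a methylene end with two hydrogens, and N5 carries a methyl group. C9 meets C3, and N8 meets N5. The acetyl group and the methyl group on N5 stand outside the list of bonds that change. In the transition state the acetyl carbonyl group is s-cis to the C9-N2 bond, and the reacting atoms form a ring of five atoms.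

The product `CC(=O)[C@@H:9]1[CH2:3][N:5](C)[N:8]=[N:2]1` has a new five-membered ring of C9, N2, N8, N5 and C3, and neither formal charge remains. C9 now bears its hydrogen, the acetyl group, N2 and C3, and it is drawn as a stereocentre. N5 now bears its methyl group, N8 and C3, all by single bonds.

Barriers from the separated molecules, in electronic energy, in the gas phase, on geometries optimised at B3LYP-D3(BJ)/def2-SVP.

19.8 kcal/mol at B3LYP-D3(BJ)/def2-SVP, 23.4 kcal/mol at ωB97M-V/def2-TZVP: this step's barrier moves by +3.6 kcal/mol between the two.

Among the 46 steps of its class computed alike the median move is +3.2 kcal/mol; between +1.9 kcal/mol and +4.0 kcal/mol lie eight of ten: this step lies inside that span.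

For a next step of this class computed alike: add the class's median to the barrier at B3LYP-D3(BJ)/def2-SVP and allow for 1.3 kcal/mol: in eight of ten or more of these steps the sum lay that near the barrier at ωB97M-V/def2-TZVP.

On this step itself 19.8 kcal/mol with the median added gives 23.0 kcal/mol, 0.4 kcal/mol from the 23.4 kcal/mol at ωB97M-V/def2-TZVP: within that allowance; without the median added the miss is 3.6 kcal/mol; this step is itself among the 46 steps counted.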